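Student: When the silyl azide meets isobutene, which way round does the alkene add, and how high is each barrier?

Tutor: Start with the ring of atoms in which the bonds change. The azide `C[Si](C)(C)[N:6]=[N+:9]=[N-:2]` brings three nitrogens, N6, N9 and N2, where N6 carries the trimethylsilyl group and N2 is the terminal atom. The alkene `C[C:4](C)=[CH2:5]` brings two carbons, C4 with its two methyl groups and C5 as the methylene end. At either transition state these reacting atoms form a ring of five.

The fork lies in how the alkene is turned. On the substituted carbon at substituted nitrogen path, N6-C4 forms and N2-C5 forms, giving `C[Si](C)(C)[N:6]1[N:9]=[N:2][CH2:5][C:4]1(C)C`. Here the dimethyl carbon is joined to the silylated nitrogen. On the substituted carbon at terminal nitrogen path, N6-C5 forms and N2-C4 forms, giving `C[Si](C)(C)[N:6]1[N:9]=[N:2][C:4](C)(C)[CH2:5]1`. Here the methylene carbon is joined to the silylated nitrogen. In both products the alkene's carbon-carbon bond is drawn single, and one nitrogen-nitrogen double bond remains, between N9 and N2.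

Three questions are open. How far have the new bonds come at each saddle point? Do the two bonds of a path change evenly? How high does each barrier stand?

For the bonds we need a yardstick: the bond orders are of Wiberg's kind, in the IAO basis, at B3LYP-D3(BJ)/def2-SVP. Take the substituted carbon at substituted nitrogen path. There N6-C4 has made 34% of its change in bond order at the transition state of the substituted carbon at substituted nitrogen path, and N2-C5 has made 41% of its change in bond order. Its transition state shows a synchronicity of 0.90 at the transition state of the substituted carbon at substituted nitrogen path.

Now the substituted carbon at terminal nitrogen path. There N6-C5 has made 37% of its change in bond order at the transition state of the substituted carbon at terminal nitrogen path, and N2-C4 has made 38% of its change in bond order. Its transition state shows a synchronicity of 0.99 at the transition state of the substituted carbon at terminal nitrogen path.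

Setting the two saddle points side by side, the mean share of their change in bond order that the two forming bonds have made at the transition state of the substituted carbon at terminal nitrogen path, 37%, and that at the transition state of the substituted carbon at substituted nitrogen path, 38%, are about the same. As for their place along the way, the transition state is early in both paths. On the evenness of the bond changes, the synchronicity at the transition state of the substituted carbon at terminal nitrogen path, 0.99, is larger than that at the transition state of the substituted carbon at substituted nitrogen path, 0.90.

Next the energies, and a convention comes with them: unless something else is named, an energy here is an electronic energy at ωB97M-V/def2-TZVP on geometries from B3LYP-D3(BJ)/def2-SVP in the gas phase, and a barrier is counted from the separated molecules. According to the calculation, the barrier in electronic energy above the separated molecules at ωB97M-V/def2-TZVP//B3LYP-D3(BJ)/def2-SVP in the gas phase on the substituted carbon at terminal nitrogen path, 24.8 kcal/mol, and that on the substituted carbon at substituted nitrogen path, 24.1 kcal/mol, are about the same. What do the products offer? For the two rings, the reaction energy in electronic energy between the separate, relaxed molecules of the two sides at ωB97M-V/def2-TZVP//B3LYP-D3(BJ)/def2-SVP in the gas phase on the substituted carbon at terminal nitrogen path, -24.2 kcal/mol, and that on the substituted carbon at substituted nitrogen path, -23.3 kcal/mol, are about the same.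

You asked which way round. On the gap, the barrier in electronic energy above the separated molecules at ωB97M-V/def2-TZVP//B3LYP-D3(BJ)/def2-SVP in the gas phase of the substituted carbon at substituted nitrogen path and that of the substituted carbon at terminal nitrogen path lie 0.7 kcal/mol apart, which counts as about the same. The geometries' own level can be asked as well, and there the barrier in electronic energy above the separated molecules at B3LYP-D3(BJ)/def2-SVP in the gas phase on the substituted carbon at terminal nitrogen path, 18.9 kcal/mol, and that on the substituted carbon at substituted nitrogen path, 18.0 kcal/mol, are about the same. As the computed verdict, the substituted carbon at substituted nitrogen path and the substituted carbon at terminal nitrogen path lie too close to name a winner.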